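What could the forecaster see? It had the drawn structures, the bonds that change, the level and the medium, and it had no number from the calculation. You start from the same place, so look at the step as drawn: `CCO[C:8](/[CH:9]=[N:2]/C)=[CH:1]/[O:7][C:5](C)=O>>CCO/[C:8](=[CH:9]/[N:2](C)[C:5](C)=O)[CH:1]=[O:7]`.

The step drawn here, read from left to right, is a 1,5-shift of an acyl group from oxygen to nitrogen.

Read the left side with me. The acetyl group sits on O7, and O7 sits on C1. C1 is double-bonded to C8, which carries the ethoxy group and joins C9. C9 is double-bonded to N2, and N2 carries a methyl group. On the right side the acetyl group sits on N2, O7 is an aldehyde oxygen on C1, and C8 is double-bonded to C9. So N2-C5 forms and O7-C5 breaks in the same step. Along the chain, C9-C8 rises to a double bond, C1-O7 rises to a double bond, N2-C9 drops to a single bond and C8-C1 drops to a single bond.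

What would you reckon from that alone? The forecaster pictured the imine nitrogen attacking C5 while O7 let go in one motion. The forecaster reasoned that a weak nucleophile would add to the cost of a gas-phase acyl transfer with no catalyst to assist. The forecaster inferred a figure for the barrier from that. The forecaster argued that a much more stable product would pull the transition state toward the reactant. The forecaster also reasoned that two heavy-atom bonds changing at once in a cyclic motion would pull it back. The forecaster concluded that the transition state would be central. The forming N2-C5 bond should still be long at that point, and the breaking O7-C5 bond should be stretched past its normal length.

Now to the calculation. Does anything lie between the two ends? The path has a single stage.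

How long are the two bonds at the top? For the forming bond the calculation gives an N2-C5 distance of 1.41 Å at the product end of the path and an N2-C5 distance of 1.83 Å at the transition state. The forecast of 2.05 Å for N2-C5 came out 0.22 Å too long.

For the breaking bond, the optimised structures have an O7-C5 distance of 1.37 Å at the reactant end of the path and an O7-C5 distance of 1.56 Å at the transition state. The forecast of 1.80 Å for O7-C5 came out 0.24 Å too long.

Next, the electrons. By bond order is meant the Wiberg bond order in the IAO basis, by charge the IAO charge, at B3LYP-D3(BJ)/def2-SVP. Computed bond orders open with an N2-C5 bond order of 0.48 at the transition state and an O7-C5 bond order of 0.67. In the chain between them stand a C9-C8 bond order of 1.19, a C8-C1 bond order of 1.51 and an N2-C9 bond order of 1.64. Beside these comes a C1-O7 bond order of 1.23. Take the charges next: the calculation opens with N2 with a charge of -0.26 e at the reactant end of the path and comes to N2 with a charge of -0.17 e at the transition state. For the oxygen that parts from the acetyl group, the same two points carry O7 with a charge of -0.32 e at the reactant end of the path and O7 with a charge of -0.36 e at the transition state.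

How far have the two main bonds come? N2-C5 stands at 43% of its change in bond order, and O7-C5 stands at 34% of its change in bond order. The two forming and breaking bonds have made 38% of their change in bond order on average. The blind forecast that the transition state would be central does not hold: the saddle point is early.

Now you can ask about energy. Unless something else is named, an energy here is an electronic energy at ωB97M-V/def2-TZVP on geometries from B3LYP-D3(BJ)/def2-SVP in the gas phase, and a barrier is counted from the reactant at its lowest located minimum. For the whole step the calculation has a reaction energy of -5.0 kcal/mol in electronic energy between the separate, relaxed molecules of the two sides at ωB97M-V/def2-TZVP//B3LYP-D3(BJ)/def2-SVP in the gas phase.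

What does a continuum medium do to the climb? Going from the gas phase to the SMD (solvation model based on density) continuum model of toluene at B3LYP-D3(BJ)/def2-SVP, in electronic energy, lowers the barrier, counted from the reactant at its lowest located minimum, by 1.6 kcal/mol. Going from the gas phase to the SMD (solvation model based on density) continuum model of acetonitrile at B3LYP-D3(BJ)/def2-SVP, in electronic energy, lowers the barrier, counted from the reactant at its lowest located minimum, by 2.5 kcal/mol.

And how high is the climb across the functionals? On the geometries optimised at B3LYP-D3(BJ)/def2-SVP, the saddle point's and those of the minima on both sides, the barrier in electronic energy above the reactant at its lowest located minimum in the gas phase comes to 13.9 kcal/mol at B3LYP-D3(BJ)/def2-SVP, 16.6 kcal/mol at M06-2X/def2-TZVP, 14.4 kcal/mol at ωB97X-D/def2-SVP, 16.4 kcal/mol at ωB97X-D/def2-TZVP and 15.8 kcal/mol at ωB97M-V/def2-TZVP. The blind forecast of 24.0 kcal/mol for the barrier in electronic energy above the reactant at its lowest located minimum at ωB97M-V/def2-TZVP//B3LYP-D3(BJ)/def2-SVP in the gas phase came out 8.2 kcal/mol too high.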